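`C/[CH:6]=[CH:1]/[CH-:8][N+:3]#[C:5]c1ccc([N+](=O)[O-])cc1>>C[C@@H:6]1[CH:1]=[CH:8][N:3]=[C:5]1c1ccc([N+](=O)[O-])cc1`

`Cc1ccc([C:5]#[N+:3][CH-:8]/[CH:1]=[CH:6]/C)cc1>>Cc1ccc([C:5]2=[N:3][CH:8]=[CH:1][C@@H:6]2C)cc1`

The pair shown is made of two reactions of a single class: each time, from left to right as drawn, a 1,5-electrocyclisation of a C-vinyl nitrile ylide.

In both the 4-nitrophenyl member and the 4-methylphenyl member, a methyl group stands on C6 and a para-substituted phenyl ring on C5, on each side of the arrow. The left-hand side of each reaction is one open-chain molecule: C6 is double-bonded to C1, C1 is single-bonded to C8, C8 is bonded to N3, and N3 is triple-bonded to C5. C8 carries a formal negative charge and N3 a formal positive charge. The right-hand side of each reaction is one molecule with a five-membered ring holding one nitrogen atom. The ring atoms are C5, N3, C8, C1 and C6. For both members, the right-hand side has one bond that the left-hand side lacks: C5-C6, a new bond that closes the ring. C1-C6 drops to a single bond, and C8-C1 rises to a double bond. C5-N3 is triple on the left-hand side and double on the right-hand side. The formal charges on C8 and N3 are gone on the right-hand side. The one group changed is the para substituent on the phenyl ring: a nitro group in the 4-nitrophenyl member, a methyl group in the 4-methylphenyl member. On both sides of each reaction the phenyl ring is attached to C5, an atom whose bonds change, and the changed group stands further off, on the ring carbon opposite that attachment.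

One definition serves both members: right-hand side less left-hand side, taken between the reactant and the product, each at its lowest located minimum; reactants and products keep the structures optimised at B3LYP-D3(BJ)/def2-SVP, at whichever level their energy is computed; what is compared throughout is the electronic reaction energy in the gas phase; lower means further towards the negative; at 1.0 kcal/mol or less apart, two reaction energies are too close to call.

The reaction energies at B3LYP-D3(BJ)/def2-SVP are -39.5 kcal/mol (the 4-nitrophenyl member) and -39.0 kcal/mol (the 4-methylphenyl member): too close to call, the difference being 0.5 kcal/mol.

The 4-nitrophenyl member's reaction energy at ωB97M-V/def2-TZVP amounts to -50.2 kcal/mol, the 4-methylphenyl member's to -48.3 kcal/mol: the 4-nitrophenyl member is lower in reaction energy by 1.9 kcal/mol.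

On paper, the 4-methylphenyl member's reaction forwards and the 4-nitrophenyl member's backwards add up to an exchange, whose energy is the 4-methylphenyl member's reaction energy less the 4-nitrophenyl member's.

The shifts from B3LYP-D3(BJ)/def2-SVP to ωB97M-V/def2-TZVP are -10.7 kcal/mol (the 4-nitrophenyl member) and -9.3 kcal/mol (the 4-methylphenyl member); with its sign, the difference is +0.5 kcal/mol before and +1.9 kcal/mol after the change, 1.4 kcal/mol apart.

The count for this class covers 121 pairs built from 108 reactions: the median sizes are 8.6 kcal/mol for the shift of a reaction energy and 0.7 kcal/mol for the change of a difference; in eight pairs out of ten the change stays at 1.2 kcal/mol or less; ranking is possible at B3LYP-D3(BJ)/def2-SVP for 82 pairs: at ωB97M-V/def2-TZVP the ranking comes out the same in 77, opposite in none, too close to call in 5; the pairs counted for the class include this pair.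

For one more pair from the class, the difference at B3LYP-D3(BJ)/def2-SVP is kept as the estimate at ωB97M-V/def2-TZVP, with 1.2 kcal/mol either way covering eight cases out of ten; in 77 of the 82 ranked pairs the lower member stays the same; a difference changes by 0.7 kcal/mol in the median, a reaction energy on its own shifts by 8.6 kcal/mol: at least twice as much; agreement between the two settings is counted; the accuracy of either level is a separate matter.

In this pair the difference changes by 1.4 kcal/mol, outside the rule's 1.2 kcal/mol; at B3LYP-D3(BJ)/def2-SVP no lower member can be named, while at ωB97M-V/def2-TZVP the 4-nitrophenyl member lies lower.

How often such an estimate holds was counted on some computed cases of the class; for further cases it may hold less often.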